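`C=CC[N+:5](=[CH2:4])[O-:2].C/[CH:8]=[CH:3]/C>>C=CC[N:5]1[CH2:4][C@@H:8](C)[C@H:3](C)[O:2]1`

`C=CC[N+:5](=[CH2:4])[O-:2].C/[CH:8]=[CH:3]/C(F)(F)F>>C=CC[N:5]1[CH2:4][C@H:8](C)[C@@H:3](C(F)(F)F)[O:2]1`

As drawn, from left to right, either reaction is a 1,3-dipolar cycloaddition of a nitrone to an alkene.

What stays the same in the methyl member and the trifluoromethyl member: the nitrone. N5 is formally positive and carries an allyl group, a double bond to the methylene carbon C4, and the formally negative oxygen O2. The terminal alkene of the allyl group takes no part and stands unchanged in the product. The partner in each member is an open-chain trans alkene with C8 and C3 as its double-bonded carbons, and C8 carries a methyl group in both. Two bonds form, the same two in both members: C4-C8 and O2-C3. C4-N5 drops to a single bond, and C8-C3 drops to a single bond. No bond breaks as drawn. The one change sits on C3: the methyl member has a methyl group there, the trifluoromethyl member a trifluoromethyl group. C3 is itself a reacting atom, the alkene carbon that takes up O2 in a new bond. Each product is a neutral ring of five atoms, running O2, N5, C4, C8, C3, with the allyl group on N5, the methyl group on C8 and the member's own group on C3.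

The level and the medium stay the same throughout: B3LYP-D3(BJ)/def2-SVP, in the gas phase; gaps of 1.0 kcal/mol or less are left uncalled; the zero of both barriers is the separated molecules; no structure is optimised anew for the other kind of energy: geometries and harmonic frequencies are those of B3LYP-D3(BJ)/def2-SVP; the free energies are for 298.15 K, each molecule taken as an ideal gas at 1 atm; at the saddle point the two molecules move as one: of two molecules' translation and rotation only one molecule's is left, and the free energy counts that loss where the electronic energy does not.

In electronic energy one finds a barrier of 8.0 kcal/mol for the methyl member and of 6.2 kcal/mol for the trifluoromethyl member: the two lie 1.8 kcal/mol apart, and the trifluoromethyl member has the lower barrier.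

In free energy the calculation gives 22.1 kcal/mol for the methyl member and 21.5 kcal/mol for the trifluoromethyl member, a gap of 0.6 kcal/mol: too close to call.

Going from electronic energy to free energy, the barrier of the methyl member moves by +14.1 kcal/mol, that of the trifluoromethyl member by +15.3 kcal/mol; the gap between the two, counted as the trifluoromethyl member's barrier less the methyl member's, changes from -1.8 kcal/mol to -0.6 kcal/mol, by 1.2 kcal/mol.

With 161 pairs of 208 reactions of this class counted, the sizes of the moves have these medians: 14.5 kcal/mol for a barrier, 0.5 kcal/mol for a gap; for eight of ten gaps the move is 0.8 kcal/mol or less; the order that is called in electronic energy, in 97 pairs, stands in free energy in 80, is turned round in none and is too close to call in 17; this pair is one of those counted.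

Turning to a further pair of the class, the gap in electronic energy carries over to free energy as it is, within 0.8 kcal/mol in eight cases of ten; a barrier by itself moves by 14.5 kcal/mol in the median, at least twice as far as a gap (0.5 kcal/mol); how true the harmonic treatment is lies outside these numbers.

Here the gap moves by 1.2 kcal/mol, which is beyond the allowance of 0.8 kcal/mol; the pair's order, called in electronic energy, comes too close to call in free energy.

How often such an estimate holds was counted on some computed cases of the class; for further cases it may hold less often.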